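Look at the ring before anything else. The reactant `N#CC[C@@H:9]1[CH:4]=[CH:2][CH2:7][S:1]1(=O)=O` has a ring of five atoms: S1, C9, C4, C2 and C7. S1 carries two oxygens, and both of its carbon neighbours are ring atoms. C9 carries a cyanomethyl group, while C7 is a plain methylene. C4 and C2 are the two ring carbons joined by the double bond, with C4 next to C9 and C2 next to C7.

The whole change is `N#CC[C@@H:9]1[CH:4]=[CH:2][CH2:7][S:1]1(=O)=O>>N#CC/[CH:9]=[CH:4]/[CH:2]=[CH2:7].O=[S:1]=O`. As drawn, from left to right, this step is a cheletropic loss of sulfur dioxide from a 3-sulfolene to a diene.

Read the drawing across the arrow. C9-S1 breaks and C7-S1 breaks, and sulfur leaves with its two oxygens. C9-C4 rises to a double bond, C2-C7 rises to a double bond, and C4-C2 drops to a single bond. The cyanomethyl group stays on C9 in the open chain.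

The saddle point and the minima on both sides were optimised at B3LYP-D3(BJ)/def2-SVP, and every other level is a single point on those geometries. How high is the barrier to losing sulfur dioxide from this ring? How far does that number differ from one level to the next? The level is B3LYP-D3(BJ)/def2-SVP in the gas phase and the energies are given in electronic energy, unless something else is named; a barrier is counted from the reactant at its lowest located minimum.

Start with the shifts. The first single point keeps the functional of the geometry's own level and changes the basis set: set against B3LYP-D3(BJ)/def2-SVP, B3LYP-D3(BJ)/6-31G(d)//B3LYP-D3(BJ)/def2-SVP raises the barrier, counted from the reactant at its lowest located minimum, by 2.5 kcal/mol, both in electronic energy in the gas phase. Next come three levels that share one basis set. For the first of the three, set against B3LYP-D3(BJ)/def2-SVP, M06-2X/def2-TZVP//B3LYP-D3(BJ)/def2-SVP raises the barrier, counted from the reactant at its lowest located minimum, by 11.0 kcal/mol, both in electronic energy in the gas phase. For the second, set against B3LYP-D3(BJ)/def2-SVP, PBE0-D3(BJ)/def2-TZVP//B3LYP-D3(BJ)/def2-SVP raises the barrier, counted from the reactant at its lowest located minimum, by 11.2 kcal/mol, both in electronic energy in the gas phase. For the third, set against B3LYP-D3(BJ)/def2-SVP, ωB97M-V/def2-TZVP//B3LYP-D3(BJ)/def2-SVP raises the barrier, counted from the reactant at its lowest located minimum, by 13.1 kcal/mol, both in electronic energy in the gas phase. The last level uses the basis set of the geometry, with a different functional: set against B3LYP-D3(BJ)/def2-SVP, ωB97X-D/def2-SVP//B3LYP-D3(BJ)/def2-SVP raises the barrier, counted from the reactant at its lowest located minimum, by 8.1 kcal/mol, both in electronic energy in the gas phase.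

Now the barriers themselves, in that order, with the geometry's own level in front. With the saddle point and the minima on both sides kept as optimised at B3LYP-D3(BJ)/def2-SVP, the barrier in electronic energy above the reactant at its lowest located minimum in the gas phase comes to 21.1 kcal/mol at B3LYP-D3(BJ)/def2-SVP, 23.7 kcal/mol at B3LYP-D3(BJ)/6-31G(d), 32.2 kcal/mol at M06-2X/def2-TZVP, 32.3 kcal/mol at PBE0-D3(BJ)/def2-TZVP, 34.2 kcal/mol at ωB97M-V/def2-TZVP and 29.3 kcal/mol at ωB97X-D/def2-SVP.

And what separates the two sides of the arrow, the ring on the left and the open chain and sulfur dioxide on the right? The geometry's own level has a reaction energy in electronic energy between the separate, relaxed molecules of the two sides at B3LYP-D3(BJ)/def2-SVP in the gas phase that comes to 6.7 kcal/mol. With the basis set changed, the calculation has a reaction energy in electronic energy between the separate, relaxed molecules of the two sides at B3LYP-D3(BJ)/6-31G(d)//B3LYP-D3(BJ)/def2-SVP in the gas phase that comes to 10.2 kcal/mol. The first of the three levels with a shared basis set has a reaction energy in electronic energy between the separate, relaxed molecules of the two sides at M06-2X/def2-TZVP//B3LYP-D3(BJ)/def2-SVP in the gas phase that comes to 14.6 kcal/mol. The second has a reaction energy in electronic energy between the separate, relaxed molecules of the two sides at PBE0-D3(BJ)/def2-TZVP//B3LYP-D3(BJ)/def2-SVP in the gas phase that comes to 21.9 kcal/mol. The third has a reaction energy in electronic energy between the separate, relaxed molecules of the two sides at ωB97M-V/def2-TZVP//B3LYP-D3(BJ)/def2-SVP in the gas phase that comes to 15.3 kcal/mol. The last entry is a reaction energy in electronic energy between the separate, relaxed molecules of the two sides at ωB97X-D/def2-SVP//B3LYP-D3(BJ)/def2-SVP in the gas phase that comes to 10.5 kcal/mol.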